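`C/[CH:3]=[N:2]\O.C[N:8](O)[CH3:6]`

Two bonds have to be made and one broken among the labelled atoms N2, C3, C6 and N8 in `C/[CH:3]=[N:2]\O.C[N:8](O)[CH3:6]>>C[CH:3]([N:2](O)[CH3:6])[N:8](C)O`. Its class: steps of two public data sets, computed anew, in which bonds between the same elements form, break and change their order in the same pattern. The first reactant is acetaldehyde oxime: C3 carries a methyl group and one hydrogen and is double-bonded to N2, and N2 carries a hydroxyl group. The second reactant is dimethylhydroxylamine, in which N8 carries a hydroxyl group and two methyl groups, one of them with C6 as its carbon. Neither molecule bears a formal charge. N8-C3 forms. C6-N2 forms. C6-N8 breaks. C3-N2 drops to a single bond. Each end of the carbon-nitrogen double bond of the oxime takes one new bond, C3 from N8 and N2 from C6, and the methyl group of C6 leaves N8 with its three hydrogens in place. As drawn, no bond to hydrogen changes and no nitrogen-oxygen bond changes: both hydroxyl groups stay on their nitrogen atoms, and the methyl group on C3 and the other methyl group on N8 take no part in the bond changes. One molecule of each reactant gives one molecule of product, and no atom is lost. At the saddle point the reacting atoms C3, N2, C6 and N8 form a ring of four atoms. In the product C3 is a saturated carbon bearing its methyl group, its hydrogen and both nitrogen atoms, N2 now bears the methyl group of C6 beside its hydroxyl group, and N8 bears one methyl group and its hydroxyl group. Geometries from B3LYP-D3(BJ)/def2-SVP; on them electronic energies in the gas phase, barriers from the separated molecules. -7.4 kcal/mol: by so much this step's barrier moves from B3LYP/def2-SVP, 72.4 kcal/mol, to B3LYP-D3(BJ)/def2-SVP, 65.0 kcal/mol. Among the 106 steps of its class computed alike the median move is -6.7 kcal/mol; between -8.1 kcal/mol and -5.1 kcal/mol lie eight of ten: this step lies inside that span. What to allow for on a next step of this class computed alike: 1.6 kcal/mol around the barrier at B3LYP/def2-SVP with the class's median added, as in eight of ten or more of these steps. On this step itself 72.4 kcal/mol with the median added gives 65.7 kcal/mol, 0.7 kcal/mol from the 65.0 kcal/mol at B3LYP-D3(BJ)/def2-SVP: within that allowance; taken as it is, the barrier at B3LYP/def2-SVP misses that at B3LYP-D3(BJ)/def2-SVP by 7.4 kcal/mol; this step is one of the 106 steps counted.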